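Two drawings to start with: the first reaction is `C=[C:14](N)[C:11](C)(C(O)[CH:12]=[O:2])[OH:8]>>C=[C:14](N)[CH:12](C(O)[C:11](C)=[O:8])[OH:2]`, and the second reaction is `C/[C:3](O)=[C:9](N)/[CH:6]=[CH:7]\N>>C[C@:3]1(O)[C@H:7](N)[CH:6]=[C:9]1N`. Read them the way you read any scheme: find the groups on the left, find the groups on the right, and mark what had to move to get from one to the other. Each arrow has one molecule on each side, with nothing added and nothing lost.

The first reaction starts from an open-chain hydroxy aldehyde with ten heavy atoms. At one end sits the aldehyde, C12 double-bonded to O2. Next to it comes a carbon that carries a hydroxy group and a hydrogen; it bears no label, and none of its bonds changes, so call it the middle carbon. Beyond that stands C11, which has no hydrogen on it and holds four neighbours: a methyl group, the oxygen O8 with its hydrogen H8, the middle carbon, and C14. C14 is an alkene carbon that bears an amino group and a methylene end.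

Two things happen to that skeleton. C11-C14 breaks and C12-C14 forms: the amino-bearing alkene unit leaves C11 and lands on C12, stepping over the middle carbon. In the same step O8-H8 breaks and O2-H8 forms: the hydrogen passes from one oxygen to the other. That makes two bonds formed and two broken. C11-O8 rises to a double bond, and C12-O2 drops to a single bond. At the saddle point the reacting atoms H8, O8, C11, C14, C12 and O2 form a ring of six atoms.

The product shows what is new: a methyl ketone at C11, with O8 as its oxygen, and a secondary alcohol at C12, with O2 as its oxygen. The aldehyde is gone, and the old methyl branch now ends a straight chain of six carbons. The amino group and the methylene end stay on C14, and the middle carbon keeps its hydroxy group. Reactant and product are isomers, with the same atoms arranged differently.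

Each barrier is counted from the minimum at the reactant end of the path; all stand at ωB97M-V/def2-TZVP on geometries from B3LYP-D3(BJ)/def2-SVP in the gas phase. A frequency calculation at B3LYP-D3(BJ)/def2-SVP gives the zero-point and thermal terms; the temperature is 298.15 K. From electronic energy to free energy, the first reaction's barrier in kcal/mol reads 60.3 (electronic energy), 57.1 (zero-point energy added), 56.8 (enthalpy), 57.9 (free energy, harmonic, 1 atm), 57.6 (free energy, low modes after Grimme, 1 M).

The second reaction starts from a diene with eight heavy atoms, its two carbon-carbon double bonds joined through one single bond. Along the chain the four carbons run C3, C9, C6, C7. C3 carries a methyl group and a hydroxy group; C9 carries an amino group; C6 carries a hydrogen; C7 carries a hydrogen and a further amino group. The double bonds are C3-C9 and C6-C7, and C9-C6 is the single bond between them.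

One bond forms, C3-C7, and it ties the two ends of the diene to each other. None breaks. The three bonds of the old chain change order instead: C3-C9 drops to a single bond, C9-C6 rises to a double bond, and C6-C7 drops to a single bond. At the saddle point the reacting atoms C3, C9, C6 and C7 form a ring of four atoms.

The product is a cyclobutene, a four-membered carbon ring with one double bond in it, between C9 and C6. C3 has become a saturated ring carbon that still holds its methyl and hydroxy groups, and C7 holds its amino group and its hydrogen. The amino group on C9 stays on an alkene carbon. The drawing marks C3 and C7 as stereocentres in the product, each with four different neighbours. Every hydrogen stays on the atom that held it at the start.

For the second reaction, in kcal/mol: 57.1 in electronic energy, 55.5 with zero-point energy, 55.0 as an enthalpy, 56.3 as a free energy (harmonic, 1 atm), 56.1 as a free energy (low modes after Grimme, 1 M).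

Each drawing has one structure on the left of its arrow. Moving the standard state from 1 atm to 1 M leaves both free-energy barriers as they are: in each reaction one species goes in and one saddle point comes out. Apart from the standard state, the last step moves the first reaction's barrier by -0.3 and the second's by -0.2 kcal/mol: the low modes' treatment after Grimme.

Now lay the two drawings next to each other. Both are rearrangements of one open chain, both carry methyl, hydroxy and amino groups, and both keep an amino group on an alkene carbon from start to finish. Past that they part. The first reaction holds three oxygens and one nitrogen; the second reaction holds one oxygen and two nitrogens. The first reaction goes in with two double bonds and comes out with two, one of them carbon-oxygen at a new site; the second reaction goes in with two and comes out with one, and gains a ring. Counted off the drawings, the first reaction's reactant has eleven bonds to hydrogen and the second reaction's has ten.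

Looking at the atoms that take part, one or more of the bonds that form or break in the first reaction end at a hydrogen atom, in the second reaction none does; both start from one molecule and end as one; the two are paired because their electronic barriers lie within 5.0 kcal/mol, their heavy atoms within three, they share no molecule and are not of one class. The first reaction's barrier is the higher in both: by 3.2 kcal/mol in electronic energy and by 1.5 kcal/mol in free energy (low modes after Grimme, 1 M), a gap narrower by 1.7 kcal/mol. Zero-point energy changes the first reaction's barrier less the second's by -1.6, the step to enthalpy by +0.2, the step to free energy by -0.2 and the last step by -0.1 kcal/mol: -1.7 kcal/mol in all, from +3.2 kcal/mol in electronic energy to +1.5 kcal/mol in free energy (low modes after Grimme, 1 M); a plus raises the first reaction's barrier against the second's. No other step moves the gap as far as zero-point energy does; in 74 of every 100 pairs of this kind (a hydrogen at the changing bonds in one reaction alone; both from one molecule to one) drawn as this one is, computed alike, in which one step leads at all, the same step leads. Zero-point energy shifts the first reaction's barrier by -3.2 and the second reaction's by -1.6 kcal/mol; 1.6 kcal/mol lies between the two steps, and the lower one is the first reaction's.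

O8-H8 is the hydroxy bond on C11, the carbon that holds the methyl group and, in the drawn reactant, the amino-bearing alkene unit. Counting along both paths, the first reaction has eleven modes above 2,500 cm-1 in the reactant and ten at the saddle point; the second has ten and ten; in both the first count equals the number of bonds to hydrogen atoms; O8-H8, the one bond to hydrogen that breaks in the first reaction, stands beside one such mode that is missing at its saddle point; the second reaction has no bond to hydrogen that breaks and keeps every such mode. Splitting the hydrogen stretches from everything else, the modes above 2,500 cm-1 move the first reaction's barrier by -5.3 and the second's by -0.4 kcal/mol: the first reaction's part is the lower by 4.9 kcal/mol; all other modes together move the first's by +2.1 and the second's by -1.2 kcal/mol. With one hydrogen on the move between two oxygens and a ring closing on carbon alone, in this pair, as in 79 of 100 of its kind, the lower zero-point step is that of the reaction with a hydrogen among the atoms whose bonds form or break; here every pair of the kind is counted, whichever step leads, and only the two zero-point steps are compared. The modes above 2,500 cm-1 are the stretches of the bonds to hydrogen; in the first reaction the hydrogen whose bond breaks has no such stretch at the saddle point, and that stretch's zero-point energy comes off the barrier; of the 4.9 kcal/mol that the modes above 2,500 cm-1 put between the two zero-point steps, all other modes together take back 3.3 kcal/mol.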